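A: How high is the barrier in this molecule?

B: The drawing comes first. `[c:7]1([c:8](-[c:1]2[cH:6]cnc3n([C@@H](C4CC4)CC)c(=O)c([n:4][c:9]32)C)[cH:3]cc(c1)Cl)[Cl:5]`

A: Which atoms carry the motion?

B: A carbon bearing an ethyl group and a cyclopropyl ring is attached to a ring nitrogen. That ring also carries a carbonyl, a methyl group and N4, and it is fused at C9 to a second ring that holds another nitrogen, C6 and C1. C1 is bonded to C8 of a benzene ring with two chlorines, one of them opposite C8. The moving part is the bond C1-C8, and the benzene ring swings on it against the fused pair. The motion is a rotation around the bond that joins two aromatic rings, by way of the flat form. Next to the axis, C9 belongs to a fused ring, C6 bears a hydrogen, C7 bears a chlorine and C3 bears a hydrogen. Going through the plane brings C9 past C3 and C6 past C7.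

A: Where do the numbers come from?

B: The source of the energies and structures is the neural network potential OrbMol v2. A forecast came before them, drawn from the structure alone.

A: The forecaster saw only this drawing and took the chlorine on C7 pressing against the hydrogen on C6 as the main cost of the passage. On the other edge, the forecaster judged the hydrogen on C3 pointing at N4 a mildly attractive contact that cost almost nothing, and called this the favourable route, as the alternative pushed chlorine into the nitrogen lone pair. N4 carried a lone pair and no hydrogen, so that side looked far less crowded than a true peri site. The forecaster also reckoned that the bond C1-C8 could splay, leaning the ring towards the nitrogen side, and that some conjugation came back in the flat form. That reasoning led to a barrier like that of a biaryl with a single ortho chlorine, or a little lower. At the start, the forecaster pictured the rings held well twisted, stopping short of perpendicular through the remaining conjugation and the weak contact between hydrogen and nitrogen.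

B: And the calculation?

A: The zero is the starting minimum, with gas-phase electronic energy. The path passes through a saddle point 13.8 kcal/mol above the start. The barrier is that of one initial conformer. The end lies at 0.0 kcal/mol against the start, which counts as level.

B: What happens to the geometry along the way?

A: At the saddle point the twist of one ring against the other comes to 0°; it is about 65° at the start and about 65° at the end. At the transition state the torsion angle C9-C1-C8-C7 comes to 180°. At the start C1-C8 is 1.49 Å, at the saddle point 1.51 Å, at the end 1.49 Å. The angle C1-C8-C7 runs from 122° through 127° at the saddle to 123°.

B: And the contacts at the two edges?

A: Where C9 passes C3, N4···H3 closes to 1.96 Å in the transition state. Where C6 passes C7, the nearest approach is H6···Cl5 at 2.20 Å.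

B: How did the forecast fare?

A: On the barrier the forecaster said 5.5 kcal/mol, which is 8.3 kcal/mol too low. On the twist at the start the forecaster named 61°, which is about 4° too narrow.

B: What stands behind these energies?

A: The potential was built to copy ωB97M-V in def2-TZVPD.

B: And the other route through the plane?

A: Only this passage was computed, not the one that brings C9 past C7.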